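`c1[cH:2]n2c(c3c(c4[c:8]2[n:5]([n:4]c4)-[c:1]2[c:7](ccc[cH:3]2)OC)C(=O)NC3=O)c1`
`[O:13]([c:10]1ncc[cH:14][c:12]1-[c:15]1[c:9]2c(n(CCN3CCCCC3)nc2)nc[n:11]1)C`
`c1(-c2cc[nH]n2)c[c:16]2c(cc1)[nH]c(=O)[n:21][c:22]2-[c:18]1[c:17]([O:20]C)ccc[cH:19]1`

A: Take a benzene ring with a methoxy group, joined through N5-C1 to the pyrazole ring of a fused system that also holds a pyrrole ring and an imide ring: `c1[cH:2]n2c(c3c(c4[c:8]2[n:5]([n:4]c4)-[c:1]2[c:7](ccc[cH:3]2)OC)C(=O)NC3=O)c1`, molecule A. The imide ring carries a pair of carbonyl groups around its nitrogen, and C8 is bonded to N5 and to the pyrrole nitrogen.

B: The neural network potential OrbMol v2 gave energies and geometries. What sits beside that bond? Next to the axis of molecule A, C8 belongs to a fused ring, N4 is bare, C7 bears a methoxy group and C3 bears a hydrogen. In the flat form of molecule A C8 lines up with C3, and N4 with C7.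

A: Now a pyridine ring, joined through C12-C15 to the pyrimidine ring of a fused pyrazole and pyrimidine pair, whose pyrazole nitrogen holds a carbon chain ending in a piperidine ring: `[O:13]([c:10]1ncc[cH:14][c:12]1-[c:15]1[c:9]2c(n(CCN3CCCCC3)nc2)nc[n:11]1)C`, molecule B. The pyridine nitrogen is bonded to C10, and O13 sits on that same carbon.

B: Next to the axis of molecule B, C9 belongs to a fused ring, N11 is bare, C10 bears a methoxy group and C14 bears a hydrogen. In the flat form of molecule B C10 lines up with N11, and C14 with C9.

A: Then a benzene ring with a methoxy group, joined through C18-C22 to a nitrogen-containing ring with a carbonyl group, fused to a benzene ring that holds a pyrazole ring: `c1(-c2cc[nH]n2)c[c:16]2c(cc1)[nH]c(=O)[n:21][c:22]2-[c:18]1[c:17]([O:20]C)ccc[cH:19]1`, molecule C. Here N21 is bonded to C22 and to the carbonyl carbon.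

B: Of the four atoms beside the axis of molecule C, C17 bears a methoxy group, C19 bears a hydrogen, C16 belongs to a fused ring and N21 is bare. At the saddle point C17 of molecule C faces N21 and C19 faces C16.

A: The step, each time, is a biaryl-type turn through the plane. How do the barriers rank, and what do the ring angles read along the way?

B: In the form it leaves the angle between the two ring planes of molecule A is about 60°, at the transition state 24°, in the form it reaches about 60°. The twist of one ring against the other of molecule B reads 0° in the transition structure, against about 65° in the form it leaves and about 55° in the form it reaches. The twist about C18-C22 of molecule C reads 17° at the transition state, against about 55° in the form it leaves and about 75° in the form it reaches.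

A: The potential approximates ωB97M-V in def2-TZVPD. Which contacts stand out at the top?

B: On the edge where C8 of molecule A faces C3, the closest contact at the saddle point is H2···H3 at 1.73 Å. At the saddle point, where C10 of molecule B meets N11, O13···N11 is down to 2.63 Å. On the edge where C17 of molecule C faces N21, the closest contact at the saddle point is O20···N21 at 2.52 Å.

A: Values are gas-phase electronic energy, counted from the starting minimum. The calculation gives a climb of 5.4 kcal/mol to the saddle point for molecule B.

B: A single starting conformer stands behind each barrier. It then gives a saddle point 16.3 kcal/mol above the start for molecule C, and it gives a 25.3 kcal/mol barrier for molecule A.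

A: From the lowest barrier to the highest the order is molecule B, molecule C, molecule A. How do the ends of the steps compare with their starts?

B: The end minus the start of molecule A is 0.0 kcal/mol, too little to call one the lower. End minus start of molecule B is 0.4 kcal/mol, too little to call one the lower.

A: These are different molecules, so a gap in barrier need not come from the axis alone. The step of molecule C ends 1.7 kcal/mol above its start.

B: One transition state was located in each molecule, and others may exist.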